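A: A benzene ring and a tetrazole ring, joined through an amide link, make up `n1[nH]n[c:9]([C:2]([NH:7][c:8]2[cH:1]c(cc(c2[OH:4])C(=O)C)OC)=[O:6])[n:3]1`, molecule A. N7 sits on benzene carbon C8, C2 sits on tetrazole carbon C9, and N3 is a tetrazole nitrogen beside C9. The benzene carbon next to C8 holds the hydroxyl oxygen O4.

B: In `O=C(C(=O)[C@H:16]([C:18](=[O:17])[C:15]([NH:20][c:11]1[cH:14]c(ccc1C#N)[N+](=O)[O-:12])=[O:13])c1c([OH:10])nc2ccccc2n1)OC`, molecule B, a quinoxaline ring system bearing a hydroxyl group with H10 hangs on C16. C16 also carries a methyl ester chain and the ketone carbon C18, with its oxygen O17. C18 bonds to the amide carbon C15, and N20 sits on benzene carbon C11. That ring has a cyano group beside C11 and a nitro group holding O12.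

A: At the moving part both drawings share one outline: the amide carbon holds a carbonyl oxygen, and the amide nitrogen holds a hydrogen and a benzene ring. The step, each time, is a turn about the carbon-nitrogen bond of an N-aryl amide.

B: The neighbours differ. C2 holds tetrazole carbon C9, whereas C15 holds ketone carbon C18. On the nitrogen side, a hydroxyl group neighbours C8, whereas a cyano group neighbours C11.

A: Both energies and geometries rest on a neural network potential named OrbMol v2.

B: Take the energies of molecule A first.

A: Gas-phase electronic energy is meant, counted from the first minimum. The computation shows a 21.1 kcal/mol barrier for molecule A. Each barrier comes from one starting conformer only. Add a barrier of 13.6 kcal/mol for the way back of molecule A, and the end of molecule A lies 7.5 kcal/mol above the start.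

B: What happens at the axis?

A: In the form it leaves C2-N7 of molecule A is 1.36 Å, at the saddle point 1.44 Å, in the form it reaches 1.37 Å. At the transition state the sum of the three bond angles at N7 of molecule A comes to about 340°; it is 360° in the form it leaves and 359° in the form it reaches.

B: Which way do the groups on N7 travel?

A: C8 and H7 of molecule A trade places: C8 is on the side of O6 in the form it leaves, H7 in the form it reaches. At the transition state both groups on N7 of molecule A lean toward O6, one on each face of the carbonyl plane. The torsion O6-C2-N7-H7 of molecule A is about 180° in the form it leaves, 60° at the saddle point and about 0° in the form it reaches. The torsion angle O6-C2-N7-C8 of molecule A moves from about 0° through -69° in the transition structure to about -165°.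

B: What becomes of H7 and its partners N3 and O4?

A: At the transition state H7···N3 of molecule A comes to 3.5 Å; it is 2.3 Å in the form it leaves and 3.9 Å in the form it reaches. The contact H7···O4 of molecule A is 2.1 Å in the form it leaves, 3.7 Å at the saddle point and 3.5 Å in the form it reaches.

B: Does the benzene ring stay put?

A: The group joined through C8-N7 of molecule A turns as well, and at the transition state the tilt about C8-N7, counted from flat, of molecule A comes to about 35°; it is about 0° in the form it leaves and about 45° in the form it reaches. In the form it leaves the twist about C2-C9 (zero when flat) of molecule A is about 5°, at the transition state about 5°, in the form it reaches about 25°.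

B: Whose results stand behind these numbers?

A: OrbMol v2 stands in for ωB97M-V with def2-TZVPD.

B: Next on the ledger stands a climb of 14.9 kcal/mol to the saddle point for molecule B. Alongside it comes a barrier of 7.9 kcal/mol for the way back of molecule B, and the end of molecule B lies 7.0 kcal/mol above the start.

A: How does the amide of molecule B respond?

B: In the form it leaves C15-N20 of molecule B is 1.36 Å, at the transition state 1.43 Å, in the form it reaches 1.37 Å. In the form it leaves C15-O13 of molecule B is 1.21 Å, at the transition state 1.19 Å, in the form it reaches 1.21 Å. The sum of the three bond angles at N20 of molecule B goes from 360° in the form it leaves to about 345° at the saddle and to 359° in the form it reaches.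

A: And the groups on N20?

B: The side of O13 of molecule B is held by C11 in the form it leaves and by H20 in the form it reaches. At the saddle point both groups on N20 of molecule B lean away from O13, one on each face of the carbonyl plane. The torsion O13-C15-N20-H20 of molecule B reads 111° at the saddle point, against about 180° in the form it leaves and about 10° in the form it reaches. In the form it leaves the dihedral angle O13-C15-N20-C11 of molecule B is about 0°, at the transition state -113°, in the form it reaches about -160°.

A: What of H20 beside the ketone oxygen, and of the hydroxyl hydrogen H10 facing the nitro oxygen?

B: The distance H20···O17 of molecule B is 2.1 Å in the form it leaves, 2.9 Å at the transition state and 3.8 Å in the form it reaches. The distance H10···O12 of molecule B moves from 7.0 Å through 2.1 Å in the transition state to 2.6 Å.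

A: Do the neighbouring bonds join in?

B: N20-C11 of molecule B turns as well on the way, and the tilt about N20-C11, counted from flat, of molecule B goes from about 5° in the form it leaves to about 35° in the transition state and to about 35° in the form it reaches. The departure from flat about C18-C15 of molecule B reads about 5° at the saddle, against about 10° in the form it leaves and about 20° in the form it reaches.

A: Were other saddle points searched for?

B: One way over the top was computed in each molecule, and more may exist.

A: Then set the two climbs side by side.

B: Molecule B passes over a barrier 6.2 kcal/mol lower than that of molecule A.

A: Away from the axis, the tetrazole and acetyl groups appear in molecule A alone, the quinoxaline, ester and nitro groups in molecule B alone.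

B: These molecules differ in more than the groups beside the axis.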